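Start with the dipole as drawn, `C=C/[CH:2]=[N+:3](/[CH2-:9])C`, the vinyl member. A vinyl group sits on C2, and C2 is double-bonded to N3. N3 carries a methyl group and the positive charge, and C9 is the methylene end with the negative charge. C2 and C9 are the two ends of the dipole, with N3 between them. The partner is `[CH2:6]=[CH:1]COC`, with its methoxymethyl group on C1 and C6 as the terminal carbon. The reaction as drawn for the vinyl member is `C=C/[CH:2]=[N+:3](\C)[CH2-:9].COC[CH:1]=[CH2:6]>>C=C[C@@H:2]1[N:3](C)[CH2:9][C@@H:1](COC)[CH2:6]1`. C2-C6 and C9-C1 form, and C6-C1 and C2-N3 each drop to a single bond. The acetyl member, `[CH2-:9]/[N+:3](C)=[CH:2]/C(C)=O`, is the same dipole with an acetyl group on C2 in place of the vinyl group. The group that changes stands directly on an atom that gains a bond.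

The forecaster reasoned that this alkene would be close to electron-neutral and that the filled orbital of the dipole would decide the barrier. The forecaster expected the acetyl group to draw the dipole's negative charge onto its oxygen and to lower that filled orbital. It thought the vinyl group would extend the conjugation and leave that orbital higher. The forecaster expected the vinyl member to have the lower barrier, and it guessed a size for the gap.

What follows is electronic energy at ωB97M-V/def2-TZVP on geometries from B3LYP-D3(BJ)/def2-SVP in the gas phase, with each barrier counted from the separated molecules, wherever nothing else is named. The blind forecast that the vinyl member would have the lower barrier holds: the barrier in electronic energy above the separated molecules at ωB97M-V/def2-TZVP//B3LYP-D3(BJ)/def2-SVP in the gas phase for the vinyl member, -0.7 kcal/mol, is lower than that for the acetyl member, 3.5 kcal/mol. In the calculation, the barrier in electronic energy above the separated molecules at ωB97M-V/def2-TZVP//B3LYP-D3(BJ)/def2-SVP in the gas phase of the vinyl member lies 4.2 kcal/mol below that of the acetyl member. The blind forecast of 3.0 kcal/mol for the gap by which the vinyl member would lie below the other, both barriers taken in electronic energy above the separated molecules at ωB97M-V/def2-TZVP//B3LYP-D3(BJ)/def2-SVP in the gas phase, came out 1.2 kcal/mol too small, which counts as a hit. The barrier in electronic energy above the separated molecules at B3LYP-D3(BJ)/def2-SVP in the gas phase for the acetyl member, 0.3 kcal/mol, is higher than that for the vinyl member, -2.8 kcal/mol.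

Now the two transition states. Bond orders are Wiberg bond orders in the IAO basis and charges are IAO charges, at B3LYP-D3(BJ)/def2-SVP. The group stands on C2. The bond to ask about next is C2-C6. The share of its change in bond order that C2-C6 has made at the transition state of the acetyl member, 26%, is larger than that at the transition state of the vinyl member, 20%. The other new bond is C9-C1, and the share of its change in bond order that C9-C1 has made at the transition state of the acetyl member, 32%, is larger than that at the transition state of the vinyl member, 24%. Within the vinyl member, C9-C1 and C2-C6 are about equally far along at the transition state of the vinyl member. On the position of the saddle point along the path, the transition state is early in both members. The step ends at the closed ring, where the reaction energy in electronic energy between the separate, relaxed molecules of the two sides at ωB97M-V/def2-TZVP//B3LYP-D3(BJ)/def2-SVP in the gas phase for the vinyl member, -71.5 kcal/mol, is lower than that for the acetyl member, -62.1 kcal/mol.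

Next come the charges on the reacting carbons. The two members are about the same in the charge on C6 and the charge on C1, all at the transition state. Now C2, the carbon that bears the group: the charge on C2 at the transition state of the acetyl member, -0.17 e, is more negative than that at the transition state of the vinyl member, -0.11 e. At the other end of the dipole stands C9, and the charge on C9 at the transition state of the vinyl member, -0.27 e, is more negative than that at the transition state of the acetyl member, -0.21 e.

Does the charge on C9 go along with the barrier here?

In this pair the lower barrier in electronic energy above the separated molecules at ωB97M-V/def2-TZVP//B3LYP-D3(BJ)/def2-SVP in the gas phase goes with the more negative charge on C9 at the transition state.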